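A: `[CH2:14]=[CH2:13]` and `N=[C:1]=[C:10]=[CH2:12]` open the first reaction. `[NH:3]=[CH2:11]` and `C/[N:6]=[NH+:15]/[O-:7]` open the second reaction.

B: Name the atoms along the carbon chain of the first reaction, from the methylene end out to the nitrogen.

A: C12 is the methylene end and carries H12 as one of its two hydrogens. C10 bears no hydrogen and has a double bond on each side, one to C12 and one to C1. C1 also bears no hydrogen, and its other double bond goes to the nitrogen, which has one hydrogen of its own. The whole is a chain of three carbons with an imine nitrogen at one end. Its partner is ethene: two methylene carbons, C13 and C14, joined by a double bond.

B: Track H12 from C12.

A: C12-H12 breaks and C14-H12 forms, so the hydrogen crosses from the methylene end of the chain to the ethene carbon C14. C13-C1 forms as well, and it ties the other ethene carbon to the carbon that bears the nitrogen. C13-C14 drops to a single bond. C1-C10 drops to a single bond. C10-C12 rises to a triple bond. The transition state has the reacting atoms H12, C12, C10, C1, C13 and C14 in a ring of six.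

B: Read the product at C1.

A: The product is `[H]/N=[C:1](/[C:10]#[CH:12])[CH2:13][CH3:14]`. C1 now carries three groups: the imine nitrogen through its double bond, an ethyl group made of C13 and C14, and an ethynyl group made of C10 and C12. The hydrogen on the nitrogen stays where it was. C14 ends as a methyl carbon bearing the former H12, and C12 keeps one hydrogen at the end of the triple bond.

B: Over to the methyl group on N6 in the second reaction.

A: The methyl group stays put throughout. N6 has a double bond to N15, and N15 carries one hydrogen, the formal plus charge and a single bond to O7, which has the formal minus charge. Its partner is a plain imine: C11 is a methylene carbon, N3 has one hydrogen, and a double bond joins them.

B: Take the two new bonds at N3 and C11.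

A: N6-N3 forms and C11-O7 forms. N6-N15 drops to a single bond, and C11-N3 drops to a single bond. The transition state has the reacting atoms N6, N3, C11, O7 and N15 in a ring of five.

B: Then the product is a ring.

A: Yes, `C[N:6]1[NH:3][CH2:11][O:7][NH:15]1`: N6, N3, C11, O7 and N15 make up a ring of five atoms, with the methyl group on N6. The formal charges of the start are gone, and N3, N15 and C11 keep their hydrogens where the drawing had them.

B: Lay the two drawings side by side, imine nitrogen against imine nitrogen.

A: Both have an imine group at the start. The first reaction ends in an open chain and the second in a ring. Formal charges appear in the drawings of the second reaction alone. A hydrogen moves between carbons in the first drawing, and every hydrogen of the second drawing stays on its atom. Reading the changing bonds of both drawings, in the first reaction a hydrogen is among the atoms whose bonds form or break, in the second reaction none is; both start from two molecules and end as one; the two are paired because their electronic barriers lie within 5.0 kcal/mol, their heavy atoms within three, they share no molecule and are not of one class.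

B: Keep the methylene hydrogens on C11 in view, beside the hydrogen on N15.

A: All barriers here stand at ωB97M-V/def2-TZVP on geometries from B3LYP-D3(BJ)/def2-SVP in the gas phase; each barrier is counted from the separated molecules. Temperature 298.15 K; zero-point and thermal terms from a frequency calculation at B3LYP-D3(BJ)/def2-SVP. For the first reaction, in kcal/mol: 27.5 in electronic energy, 28.0 with zero-point energy, 26.5 as an enthalpy, 38.9 as a free energy (harmonic, 1 atm), 37.1 as a free energy (low modes after Grimme, 1 M). The second reaction's barrier in kcal/mol: electronic energy 23.6; with zero-point energy 25.9; enthalpy 24.5; free energy (harmonic, 1 atm) 37.8; free energy (low modes after Grimme, 1 M) 36.0. At 298.15 K a move of the standard state from 1 atm to 1 M takes 1.9 kcal/mol (RT ln 24.46) off both free-energy barriers: two molecules become one saddle point in each reaction. The low modes' treatment after Grimme moves the first reaction's barrier by about 0.0 and the second's by about 0.0 kcal/mol in the last step, apart from the standard state. The first reaction's barrier is the higher in both: by 3.9 kcal/mol in electronic energy and by 1.1 kcal/mol in free energy (low modes after Grimme, 1 M), a gap narrower by 2.8 kcal/mol. Step by step, the first reaction's barrier less the second's changes by -1.8 with zero-point energy, by -0.1 on the way to enthalpy, by -0.9 on the way to free energy and by 0.0 kcal/mol in the last step; a plus raises the first reaction's barrier against the second's. The largest of the four parts is that of zero-point energy; among pairs of this kind (a hydrogen at the changing bonds in one reaction alone; both from two molecules to one) chosen as this one is, computed alike, in which one step leads at all, it is that step in 57 of every 100. Zero-point energy shifts the first reaction's barrier by +0.5 and the second reaction's by +2.3 kcal/mol; the lower of the two steps is the first reaction's.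

B: C12-H12 sits at the methylene end of the carbon chain, on the carbon that has a double bond to C10.

A: Counted off the drawings, the first reaction has seven bonds to hydrogen at its start and the second seven. The first reaction has seven modes above 2,500 cm-1 in the two separate molecules and six at the saddle point; the second has seven and seven; in both the first count equals the number of bonds to hydrogen atoms; the first reaction has one such mode fewer at its saddle point and one bond to hydrogen that breaks, C12-H12; the second reaction has none fewer and none that breaks. The modes above 2,500 cm-1 move the first reaction's barrier by -4.3 and the second's by +0.6 kcal/mol: the first reaction's part is the lower; all other modes together move the first's by +4.8 and the second's by +1.7 kcal/mol. In the first reaction all other modes together give back about what the modes above 2,500 cm-1 take. In this pair, as in 67 of 100 of its kind, the lower zero-point step is that of the reaction with a hydrogen among the atoms whose bonds form or break; here every pair of the kind is counted, whichever step leads, and only the two zero-point steps are compared.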